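The step as drawn, `C[CH2:8][C@@:7](C)(N)[CH2:3][O:6]O>>C[CH2:8][CH2:3][C@@:7](C)(N)[O:6]O`, has a tetrasubstituted carbon, C7, at its centre, and C7 bears a methyl group, an amino group, the methylene carbon C8 of an ethyl group and the methylene carbon C3 of a hydroperoxymethyl group. The steps classed with this one are steps that start from one molecule, taken from two public data sets and computed anew; they share one pattern of bonds with it: a carbon-carbon bond forms, a carbon-oxygen bond forms, a carbon-carbon bond breaks and a carbon-oxygen bond breaks. For the class it counts which bonds change and which of them share an atom, nothing else in the molecule; no member has more than 10 non-hydrogen atoms.

The reactant is an open-chain molecule that is an amine and a hydroperoxide at once, and C7 is its only branching point and its stereocentre. C3 stands between C7 and O6. O6 is the inner oxygen of the hydroperoxy group, and the terminal oxygen bonded to it bears the hydrogen. C8 has a terminal methyl group as its other carbon neighbour. In this step C7-C8 breaks, which takes the ethyl group off C7, and C3-O6 breaks, which takes the hydroperoxy group off C3. In the same step C3-C8 forms and C7-O6 forms. At the saddle point the reacting atoms C3, C7, C8 and O6 form a ring of four atoms. The product `C[CH2:8][CH2:3][C@@:7](C)(N)[O:6]O` is new in two bonds: C3-C8 makes an unbranched propyl group on C7, with C3 as the methylene carbon attached to C7, and C7-O6 places the hydroperoxy group directly on C7, which now bears the methyl, amino, propyl and hydroperoxy groups.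

Both barriers count from the minimum at the reactant end of the path, at B3LYP-D3(BJ)/def2-SVP, with geometries and harmonic frequencies of that level, as an ideal gas at 298.15 K and 1 atm; in this class one molecule passes through the saddle point. The Gibbs free energy of activation is the electronic barrier plus the changes in zero-point energy and thermal enthalpy, plus the entropy term, which is minus the temperature times the change in entropy. This step's barrier is 78.5 kcal/mol in electronic energy and 73.6 kcal/mol in free energy: a correction of -4.9 kcal/mol. One molecule keeps its translation and nearly all its rotation: the entropy term alone comes to -1.7 kcal/mol. In the 92 steps counted for this class the median correction is -4.9 kcal/mol, four in five from -6.5 kcal/mol to -2.4 kcal/mol; this step's correction lies inside that range. On a further step of the class take 4.9 kcal/mol off the electronic barrier and keep a margin of 2.5 kcal/mol: that held in at least four of five counted steps. Here: 73.6 kcal/mol with the median correction, 73.6 kcal/mol by the calculation: 0.0 kcal/mol apart, inside the margin.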